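On the left of `C=C[CH2:7][C:4](=[C:8]=O)[NH2:2]>>C=C[CH2:7][C:8](=O)[C-:4]=[NH2+:2]` stands a ketene: C4 carries an amino group through N2 and an allyl group through its methylene end C7, and a double bond joins C4 to C8, which in turn bears the oxygen by a second double bond. A class here gathers steps in which the same bonds change; in this step a carbon-carbon bond forms, a carbon-carbon bond breaks, a carbon-nitrogen single bond becomes a double bond and a carbon-carbon double bond becomes a single bond; its fellow members are steps that start from one molecule, from a public data set, recomputed here. For the class it counts which bonds change and which of them share an atom, nothing else in the molecule; no member has more than 10 non-hydrogen atoms. Four atoms do the reacting: N2, C4, C7 and C8. C7 has two hydrogens, and its remaining neighbours are C4 and the vinyl end of the allyl group. N2 has two hydrogens and C4 as its one heavy neighbour. C4 has no hydrogen, and neither has C8, whose neighbours in the starting molecule are C4 and the oxygen. C7-C8 forms and C7-C4 breaks, which hands the allyl group from C4 to the neighbouring carbon C8. C4-N2 rises to a double bond, and C4-C8 drops to a single bond. At the saddle point three of the four labelled atoms form a ring, and the other labelled atom lies outside it. The product is `C=C[CH2:7][C:8](=O)[C-:4]=[NH2+:2]`: C8 is now a ketone carbon bearing the oxygen, the allyl group and C4, while C4 carries a formal minus charge and N2 a formal plus charge. The two barriers told here count from the minimum at the reactant end of the path; in this class one molecule passes through the saddle point; all at B3LYP-D3(BJ)/def2-SVP, geometries and harmonic frequencies too, as an ideal gas at 298.15 K and 1 atm. A Gibbs free energy of activation adds to the electronic barrier the changes in zero-point energy, thermal enthalpy and, times minus the temperature, entropy. This step's barrier goes from 39.9 kcal/mol in electronic energy to 38.4 kcal/mol in free energy: by -1.5 kcal/mol. In the 110 steps counted for this class the median correction is -1.6 kcal/mol, four in five from -2.5 kcal/mol to -0.8 kcal/mol; this step's correction lies inside that range. A margin of 0.9 kcal/mol around the electronic barrier less 1.6 kcal/mol took in at least four in five of these steps: keep it for a further step. The rule's answer for this step is 38.3 kcal/mol, the calculated barrier 38.4 kcal/mol; they part by 0.1 kcal/mol: inside the margin.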